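The reaction under discussion is drawn as `[CH:9](=[CH:7]\c1n(ccn1)C)/C(c1c(cc(OC)cc1OC)OC)=O.C1[CH:1]=[CH:4][CH:5]=[CH:6]1>>O(C)c1c(c(OC)cc(c1)OC)C(=O)[C@H:9]1[C@@H:1]2C[C@@H:6]([CH:5]=[CH:4]2)[C@@H:7]1c1nccn1C`. On the alkene of the substrate, C9 carries the carbonyl group, and the same carbonyl carbon is bonded to a benzene ring with three methoxy groups, two of them on the ring carbons flanking the point of attachment. C7, the other alkene carbon, carries a methylimidazole ring, joined through the ring carbon that lies between the two nitrogens. Each alkene carbon also bears one hydrogen. In the cyclopentadiene, C6 and C1 are the terminal carbons of the diene unit and are linked to each other through a methylene group, whereas C5 and C4 are its inner carbons and bear only hydrogen.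

The drawing shows a Diels-Alder reaction.

Reading the two sides of the reaction, C7-C6 and C9-C1 form as new bonds. In the alkene, C9-C7 turns into a single bond. In the ring of the cyclopentadiene, C6-C5 falls to a single bond, C4-C1 becomes single and C5-C4 rises to a double bond. Energies and structures were taken from OrbMol v2, which is a neural network potential. The potential was fitted to ωB97M-V with def2-TZVPD. Geometries and energies both carry a correction from a small network trained on related steps at the potential's target DFT level.

The two alkene carbons carry unlike groups, while the two terminal carbons of the diene unit are alike as drawn. Do the new bonds have equal lengths at the transition state? C7-C6 at the saddle point, 2.19 Å, is shorter than C9-C1, 2.23 Å. The product structure has C7-C6 at 1.57 Å at the product end and C9-C1 at 1.57 Å at the path's end.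

GFN2-xTB yielded both the charges and the Wiberg bond orders. How far have the new bonds formed at the saddle point? The calculation returns C7-C6 with a bond order of 0.32 at the saddle point and C9-C1 with a bond order of 0.29. And the bonds drawn double in the reactants? Here the computed structure shows C9-C7 with a bond order of 1.41 in the transition state, C6-C5 with a bond order of 1.46 and C4-C1 with a bond order of 1.47. The bond drawn single between the inner carbons of the diene unit appears as C5-C4 with a bond order of 1.40.

Which reactant gives electrons to the other? In the calculation, the substrate has taken up electron density at the transition state, and the cyclopentadiene has given up electron density at the saddle point.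

What remains is the energy of the step.

The zero is the separated molecules, with gas-phase electronic energy.

How high does the step climb? The calculation gives a barrier of 9.7 kcal/mol. And what separates the two sides of the reaction in energy? The computed answer is a reaction energy that comes to -30.3 kcal/mol between the separated, relaxed molecules of the two sides. The barrier rests on a single initial conformer. The carbonyl group on the alkene lies under the diene (endo), and the other approach is not told here.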